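The bonds to account for in `O=[S:5]1(=O)[CH2:4][C:6](Cl)=[C:3](C2CCC2)[CH2:9]1>>O=[S:5]=O.Cl[C:6](=[CH2:4])[C:3](C1CCC1)=[CH2:9]` are C4-S5 and C9-S5, which break, and C4-C6, C3-C9 and C6-C3, which change their bond order.

As drawn, from left to right, this step is a cheletropic loss of sulfur dioxide from a 3-sulfolene to a diene.

The reactant is a five-membered ring of S5, C4, C6, C3 and C9: one sulfur and four carbons. S5 carries two oxygens, each doubly bonded, and its two remaining bonds run to C4 and C9. Both of those carbons are methylene groups with two hydrogens each. Between them lies the one carbon-carbon double bond of the ring, C6-C3. C6 carries a chlorine atom, and C3 carries a cyclobutyl group, joined through one carbon of its four-membered ring. Neither C6 nor C3 bears a hydrogen. The two sides of the five-membered ring differ as drawn: C4 is bonded to the chlorine-bearing carbon and C9 to the cyclobutyl-bearing carbon, so C4-S5 and C9-S5 are two different bonds. The molecule has no formal charges. The bonds of the cyclobutyl group and the bond to chlorine stay as they are.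

Two bonds break, C4-S5 and C9-S5, and S5 leaves with its two oxygens as sulfur dioxide. The five-membered ring is gone, and an open chain of four carbons remains. In that chain, C4-C6 rises to a double bond, C3-C9 rises to a double bond, and C6-C3 drops to a single bond. C4 and C9 are now terminal methylene ends of the diene, with the chlorine on C6 and the cyclobutyl group on C3.

Barriers from the reactant at its lowest located minimum, in electronic energy, in the gas phase, on geometries optimised at B3LYP-D3(BJ)/def2-SVP. 22.7 kcal/mol at B3LYP/def2-SVP, 20.8 kcal/mol at B3LYP-D3(BJ)/def2-SVP: this step's barrier moves by -1.9 kcal/mol between the two. Its class, 477 steps computed alike, has a median of 0.0 kcal/mol for that change, with eight of ten from -1.0 kcal/mol to +1.1 kcal/mol: this step lies under the lower end of that span. Between B3LYP/def2-SVP and B3LYP-D3(BJ)/def2-SVP the class's median move is small, 0.0 kcal/mol: on a next step of this class computed alike it is the allowance that counts: 1.1 kcal/mol around the barrier at B3LYP/def2-SVP with the median added, as in eight of ten or more of these steps. This step's own sum, 22.7 kcal/mol, misses its barrier at B3LYP-D3(BJ)/def2-SVP by 1.9 kcal/mol: more than the allowance. With the geometries unchanged, a better level, ωB97M-V/def2-TZVP, gives this step a barrier of 36.0 kcal/mol.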